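The drawing names the bonds to be made and broken: in `Brc1ccc(-c2ccc[c:8]([N+:6]#[C-:5])c2)cc1>>Brc1ccc(-c2ccc[c:8]([C:5]#[N:6])c2)cc1`, C8-C5 forms and C8-N6 breaks. As drawn, from left to right, this step is a rearrangement of an isocyanide to a nitrile.

What do the structures show about these atoms? C8 is a carbon of the ring that carries the second, bromine-bearing ring. On the left, C8 holds N6, which has a formal positive charge, and C5 stands at the end of the chain with a formal negative charge. On the right, C8 holds C5, N6 is the terminal atom, and neither atom has a formal charge. C5 and N6 are triply bonded on both sides, and the bromine-bearing ring is drawn the same on both sides.

Where do the structures of the calculation come from? The saddle point and the minima on both sides were optimised at B3LYP-D3(BJ)/def2-SVP. Every other level here is a single point on those structures. Three questions are open: how high is the barrier at that level, how large is the reaction energy, and how far does each number differ at the other levels?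

How high is the barrier? Unless something else is named, an energy here is an electronic energy at B3LYP-D3(BJ)/def2-SVP in the gas phase, and a barrier is counted from the reactant at its lowest located minimum. For this step the calculation finds a 42.2 kcal/mol barrier in electronic energy above the reactant at its lowest located minimum at B3LYP-D3(BJ)/def2-SVP in the gas phase.

And the reaction energy? The step comes out with a reaction energy in electronic energy between the separate, relaxed molecules of the two sides at B3LYP-D3(BJ)/def2-SVP in the gas phase that comes to -19.2 kcal/mol.

What does B3LYP/def2-SVP give on those structures? A single point yields a 41.9 kcal/mol barrier in electronic energy above the reactant at its lowest located minimum at B3LYP/def2-SVP//B3LYP-D3(BJ)/def2-SVP in the gas phase. For the two sides of the step, the same single points yield a reaction energy in electronic energy between the separate, relaxed molecules of the two sides at B3LYP/def2-SVP//B3LYP-D3(BJ)/def2-SVP in the gas phase that comes to -19.4 kcal/mol. Set against B3LYP-D3(BJ)/def2-SVP, B3LYP/def2-SVP//B3LYP-D3(BJ)/def2-SVP moves the barrier, counted from the reactant at its lowest located minimum, by 0.3 kcal/mol, which counts as about the same, both in electronic energy in the gas phase.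

What does ωB97X-D/def2-TZVP give on those structures? Here the calculation arrives at a 39.0 kcal/mol barrier in electronic energy above the reactant at its lowest located minimum at ωB97X-D/def2-TZVP//B3LYP-D3(BJ)/def2-SVP in the gas phase. The two sides of the step come out with a reaction energy in electronic energy between the separate, relaxed molecules of the two sides at ωB97X-D/def2-TZVP//B3LYP-D3(BJ)/def2-SVP in the gas phase that comes to -20.3 kcal/mol. Set against B3LYP-D3(BJ)/def2-SVP, ωB97X-D/def2-TZVP//B3LYP-D3(BJ)/def2-SVP lowers the barrier, counted from the reactant at its lowest located minimum, by 3.2 kcal/mol, both in electronic energy in the gas phase.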